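`O(C)c1c(c(c(cc1)[C@@H:5](Nc1c2c(cc(c1)F)[nH]c(=O)cc2)[C@:7](CSCC)(C(F)(F)F)[O:4][C:9](C)=[O:1])Cl)F`

The forecaster judged C7 the centre to watch. The step as drawn is `O(C)c1c(c(c(cc1)[C@@H:5](Nc1c2c(cc(c1)F)[nH]c(=O)cc2)[C@:7](CSCC)(C(F)(F)F)[O:4][C:9](C)=[O:1])Cl)F>>S(CC)C/[C:7](=[C:5](/Nc1c2ccc(=O)[nH]c2cc(F)c1)c1c(c(c(cc1)OC)F)Cl)C(F)(F)F.C[C:9](=[O:4])[OH:1]`. Read left to right, the step is a loss of acetic acid from an acetate. On the left, C7 carries the acetate oxygen O4, the trifluoromethyl group and a methylene bearing an ethyl thioether. C7 is bonded to C5, which carries H5, a substituted aryl ring and a nitrogen attached to a fused ring system. O1 is the carbonyl oxygen on C9. Across the arrow, C7-O4 and C5-H5 break and O1-H5 forms. C7-C5 rises to a double bond. C9-O1 falls to a single bond and O4-C9 turns into a double bond.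

The forecaster pictured one concerted step with O1 reaching back for H5. It expected the C7-O4 cleavage to run ahead in simple acetates. The forecaster reasoned that this would leave some cationic character on C7. It reasoned that a tertiary centre would normally help. The trifluoromethyl group was expected to resist positive charge at exactly that carbon. The forecaster argued that this would cancel the usual tertiary advantage. It concluded that the barrier would move back toward that of a poorly activated primary acetate. On the C5 side, conjugation of the new double bond with the aryl ring and the nitrogen lone pair should offset part of that. The forecaster thought that the electron-poor neighbour would also make H5 somewhat more acidic.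

For the geometry, the forecaster argued that the trifluoromethyl group would discourage a transition state like an ion pair. It concluded that the transfer of H5 should be relatively advanced, with carbanion-like character at C5. The forecaster reasoned that H5 would sit nearer O1 than C5 in relative terms.

The calculation comes next. OrbMol v2 (a neural network potential) yielded both energies and geometries. The potential stands in for ωB97M-V/def2-TZVPD. The electronic energies were corrected by a small network trained on like steps at the potential's target DFT level. Barriers count from the starting minimum, as gas-phase electronic energy. This step carries a 45.1 kcal/mol barrier. The blind guess of 44.0 kcal/mol for the barrier lies 1.1 kcal/mol under the calculated value. For the step as a whole, the computation finds a -1.2 kcal/mol reaction energy from the first minimum to the last, with the products still together as one complex. The path began from one starting conformer.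

The carbon-oxygen bond that breaks comes up now: the reactant has a C7-O4 length of 1.44 Å at the start of the path, and the saddle point has C7-O4 measuring 1.88 Å at the saddle point. Bond orders are Wiberg's, taken from GFN2-xTB. The saddle point shows a bond order of 0.41 for C7-O4 at the transition state, along with a bond order of 1.25 for C7-C5. Around the acetate carbon C9, the picture holds a bond order of 1.44 for C9-O1 and a bond order of 1.42 for O4-C9. For the hydrogen, the two figures are a bond order of 0.37 for C5-H5 and a bond order of 0.43 for O1-H5.

Then H5 on its carbon side: the reactant has C5-H5 of length 1.09 Å at the reactant end, and the saddle point has C5-H5 of length 1.40 Å in the transition state. The guess of 1.38 Å for C5-H5 is 0.02 Å shorter than the calculated value. On the oxygen side, the acid in the products has O1-H5 of length 0.97 Å at the product end of the path, and the saddle point has O1-H5 of length 1.23 Å at the saddle point. The forecast of 1.25 Å for O1-H5 is 0.02 Å longer than the calculated value. Zero-point energy is not part of the electronic energies, and a hydrogen moves in this step.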